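`C[C:5](CO)=[CH2:7].Clc1ccc([C:6](=[O:9])[O:1][OH:3])cc1>>C[C@:5]1(CO)[CH2:7][O:3]1.Clc1ccc([C:6]([OH:9])=[O:1])cc1`

`C[C:5](C)=[CH2:7].Clc1ccc([C:6](=[O:9])[O:1][OH:3])cc1>>C[C:5]1(C)[CH2:7][O:3]1.Clc1ccc([C:6]([OH:9])=[O:1])cc1`

As drawn, from left to right, either reaction is an epoxidation of an alkene by a peracid (the Prilezhaev reaction).

The oxidant is the same in both reactions: a peracid in which C6 is double-bonded to O9 and single-bonded to O1, O1 is bonded to O3, and O3 carries H3. C6 stands on a benzene ring with a chlorine atom para to it. The alkene also has a common core: a terminal methylene carbon, C7, double-bonded to C5, with a methyl group on C5. In both reactions C7-O3 and C5-O3 form, closing a three-membered ring of C5, C7 and O3. O3-O1 and O3-H3 break, and H3-O9 forms. C7-C5 drops to a single bond, C6-O9 drops to a single bond, and O1-C6 rises to a double bond. The one group that differs stands on C5, an atom that takes up a new bond to O3: the hydroxymethyl member carries a hydroxymethyl group there, and the methyl member carries a second methyl group. The hydroxymethyl member gives an epoxide with methyl and hydroxymethyl groups on C5, drawn as a single enantiomer. The methyl member gives an epoxide with two methyl groups on C5. The other product of both reactions is the carboxylic acid, in which C6 is double-bonded to O1 and O9 carries the former H3.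

No structure is optimised anew for either level: the geometries are those of B3LYP-D3(BJ)/def2-SVP; the zero of both barriers is the separated molecules; the kind of energy and the medium stay the same throughout: electronic energy, in the gas phase; which barrier is the lower is said only for gaps over 1.0 kcal/mol.

For the hydroxymethyl member the barrier at B3LYP-D3(BJ)/def2-SVP is 3.3 kcal/mol, for the methyl member it is 9.5 kcal/mol: the two lie 6.2 kcal/mol apart, and the hydroxymethyl member has the lower barrier.

The hydroxymethyl member's barrier stands at 15.9 kcal/mol and the methyl member's at 19.8 kcal/mol at ωB97M-V/def2-TZVP; between the two lies a gap of 3.9 kcal/mol, the hydroxymethyl member being the lower.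

The barriers move by +12.6 kcal/mol for the hydroxymethyl member and by +10.3 kcal/mol for the methyl member between B3LYP-D3(BJ)/def2-SVP and ωB97M-V/def2-TZVP; the methyl member's barrier less the hydroxymethyl member's makes a gap of +6.2 kcal/mol before the change and of +3.9 kcal/mol after, a move of 2.3 kcal/mol.

Across 474 counted pairs of 397 reactions in this class, the same change of level moves a barrier by 11.5 kcal/mol in the median and a pair's gap by 0.7 kcal/mol, sizes without sign; eight of ten gaps move by 1.3 kcal/mol or less; the order that is called at B3LYP-D3(BJ)/def2-SVP, in 354 pairs, stands at ωB97M-V/def2-TZVP in 334, is turned round in 2 and is too close to call in 18; this pair is among those counted.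

If a further pair of this class is in question, take the gap at B3LYP-D3(BJ)/def2-SVP as the estimate of the gap at ωB97M-V/def2-TZVP, usually to within 1.3 kcal/mol; a barrier by itself moves by 11.5 kcal/mol in the median, at least twice as far as a gap (0.7 kcal/mol); what is counted is what the change of level does to a pair's gap, not the error of either level.

This pair's gap moves by 2.3 kcal/mol, beyond the allowance of 1.3 kcal/mol; the pair's order holds: the hydroxymethyl member has the lower barrier at B3LYP-D3(BJ)/def2-SVP and at ωB97M-V/def2-TZVP.

How often such an estimate holds was counted on some computed cases of the class; for further cases it may hold less often.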